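Notes to self on losing dihydrogen from `[NH2:4][c:2]1cc[nH][c:7]1[OH:9]`. Start with what the drawing shows. The ring has five members, one of them a ring nitrogen that carries its own hydrogen. C2 and C7 are neighbours in that ring. C2 bears the amino group, with N4 holding H4 and one further hydrogen. C7 bears the hydroxyl group, O9 holding H9, and C7 is also bonded to the ring nitrogen. So the two hydrogens that leave sit on heteroatoms attached to adjacent ring carbons.

With labels the step is `c1c[c:2]([NH2:4])[c:7]([OH:9])[nH]1>>[H][H].[H]/[N:4]=[C:2]1\C=CN[C:7]1=[O:9]`. Reading off the bonds: N4-H4 breaks, O9-H9 breaks, and H4-H9 forms, giving `[H][H]`. In what remains, `[H]/[N:4]=[C:2]1\C=CN[C:7]1=[O:9]`, N4-C2 rises to a double bond and C7-O9 rises to a double bond, while C2-C7 is drawn as a single bond between the imine carbon and the carbonyl carbon. Going round H9, O9, C7, C2, N4, H4 and back to H9, the reacting atoms form a ring of six atoms at the transition state.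

Questions to carry along the path. How high is the climb? Where in the stretch of bond changes does the transition state lie? Does the path have an intermediate stop or is it a single pass? How do the two breaking bonds to hydrogen compare with each other and with the new H4-H9 bond at the top?

Conventions, said once: barriers are counted from the minimum at the reactant end of the path; unless something else is named they are given in electronic energy, in the gas phase, at B3LYP-D3(BJ)/def2-SVP. Also, by bond order is meant the Wiberg bond order in the IAO basis.

On the shape, the path has a single stage.

Now walk from the reactant end. The thing to look at is the pair H9 and H4, and how each still sits with its own heteroatom. 26% into the stretch of the path in which the bonds change, the electronic energy at B3LYP-D3(BJ)/def2-SVP in the gas phase stands at 54.5 kcal/mol above the minimum at the reactant end of the path; H4-H9 is 1.18 Å long (bond order 0.23), N4-H4 is 1.16 Å long (0.69), O9-H9 is 1.47 Å long (0.45).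

Next, the top of the profile. As for its place, the transition state lies at 36% of the stretch of the path in which the bonds change, and judged by how far the bond changes have come, the transition state is central. The climb comes out as a 57.7 kcal/mol barrier in electronic energy above the minimum at the reactant end of the path at B3LYP-D3(BJ)/def2-SVP in the gas phase. The single-point refinement on the same geometry yields a 68.9 kcal/mol barrier in electronic energy above the minimum at the reactant end of the path at ωB97M-V/def2-TZVP//B3LYP-D3(BJ)/def2-SVP in the gas phase.

Which of the three bonds to hydrogen has come how far at that top? For the oxygen side against the nitrogen side, at the transition state, N4-H4 is less advanced than O9-H9. Against the new bond, O9-H9 is further along than H4-H9 at the transition state. For the remaining pair, N4-H4 and H4-H9 are about equally far along at the transition state.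

The halfway marks give the same three bonds one by one: O9-H9 is half changed at 28% of the stretch of the path in which the bonds change, N4-H4 is half changed at 39% of that stretch, and H4-H9 is half changed at 42% of that stretch.

Last, go to the product end of the stretch and look at how the dihydrogen unit stands relative to N4 and O9. 96% into the stretch of the path in which the bonds change, the electronic energy at B3LYP-D3(BJ)/def2-SVP in the gas phase stands at 32.6 kcal/mol above the minimum at the reactant end of the path; H4-H9 is 0.79 Å long (bond order 0.91), N4-H4 is 1.82 Å long (0.08), O9-H9 is 2.12 Å long (0.02).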